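Question: for the step `COc1ccc([S@:1]([CH2:7][CH3:3])=[O:5])cc1>>[CH2:3]=[CH2:7].COc1ccc([S:1][OH:5])cc1`, how far along its path does the saddle point lie, and where does that stand among the steps of its class?

Answer: H3-O5 forms, H3-C3 breaks, C7-S1 breaks, and C3-C7 rises to a double bond. That makes one new bond and two broken ones, with one carbon-carbon bond changing its order. The reactant is `CC[S@](=O)c1ccc(OC)cc1`, a sulfoxide that carries an ethyl group and a para-methoxyphenyl group on sulfur. The products are ethene, `C=C`, and the sulfenic acid `COc1ccc(SO)cc1`. As drawn, from left to right, this step is a sulfoxide syn elimination.

The five named atoms all belong to the sulfoxide unit and the ethyl group. S1 bears O5, C7 and the aryl group, and it is drawn as a stereocentre in the reactant. O5 is bonded to S1 alone in the reactant, by a drawn double bond, and it holds no hydrogen there. C7 is the methylene carbon of the ethyl group: it is bonded to S1 and C3 and carries two hydrogens. C3 is the methyl carbon at the end of the chain: it holds H3 and two other hydrogens. Neither carbon carries any substituent beyond these, so the ethyl group is unbranched. The chain O5, S1, C7, C3 links the atom that takes up H3 to the carbon that gives it away.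

H3 moves from C3 to O5 in the same step, and S1 parts from C7. On the product side, S1 keeps O5 and the aryl group, now with a single bond drawn to O5, and O5 holds the former H3 as the hydroxy group of the sulfenic acid. C3 and C7 leave as ethene with their four remaining hydrogens. The methoxy group stands para to S1 on the aryl ring, and the aryl group with its methoxy group passes through the step as drawn.

Energies are electronic, at B3LYP-D3(BJ)/def2-SVP in the gas phase, counted from the minimum at the reactant end of the path; how far a bond has come means the share made of its change in Wiberg bond order between the path's two ends. 24.3 kcal/mol is the barrier, +7.8 kcal/mol the reaction energy. The saddle point has H3-O5 at 1.28 Å (bond order 0.41), H3-C3 at 1.34 Å (bond order 0.47) and C7-S1 at 2.44 Å (bond order 0.39). On the mean the three forming and breaking bonds have come 52% of their way at the saddle point; the 65 steps of its class computed alike show a median of 50%, eight of ten between 49% and 52%: this step lies at the upper edge of that span, within a point of its end. Halved at the median of their reaction energies, +1.2 kcal/mol, these steps show a median of 50% at the saddle points of the half with the lower reaction energies and of 51% in the other half: within a point of each other: in this class the two halves do not part; this step is of the half with the higher reaction energies. The 154 classes computed alike, cut in three by their median reaction energies: in the most downhill third (-108.0 kcal/mol to -35.0 kcal/mol) the classes' saddle points lie at a median of 26%, in the middle third at 39%, in the third at the uphill end (-10.0 kcal/mol to +38.3 kcal/mol) at 51%; this step's class, at +1.2 kcal/mol, is of the last third; for related steps textbooks know this direction, the more downhill the earlier the saddle point, as the Hammond postulate. Within 2 points of the median of this step's class: there lie eight of ten or more of its steps, and so much a next step of the class has to allow for. A basis as small as def2-SVP describes oxidised sulfur poorly. With the geometries unchanged, a better level, ωB97M-V/def2-TZVP, gives this step a barrier of 36.4 kcal/mol and a reaction energy of +16.4 kcal/mol. At ωB97M-V/def2-TZVP the median reaction energy for this step's class would be about +10 kcal/mol in place of +1.2 kcal/mol.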